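Two bonds have to be made in `C=CC[N+:4](=[CH2:2])[O-:6].COC(=O)O[CH:9]=[CH2:8]>>C=CC[N:4]1[CH2:2][CH2:8][C@H:9](OC(=O)OC)[O:6]1`: C2-C8 and O6-C9. As drawn, from left to right, this step is a 1,3-dipolar cycloaddition of a nitrone to an alkene. The nitrone, `C=CC[N+:4](=[CH2:2])[O-:6]`, has C2 as a methylene end joined by a double bond to N4; N4 carries the formal positive charge and an allyl group, and O6, bonded to N4 alone, carries the formal negative charge. The alkene, `COC(=O)O[CH:9]=[CH2:8]`, is a vinyl carbonate: C8 is its methylene end, and C9 carries one hydrogen and the oxygen of a methoxycarbonyloxy group. The product side holds one molecule, `C=CC[N:4]1[CH2:2][CH2:8][C@H:9](OC(=O)OC)[O:6]1`, an isoxazolidine, a saturated ring of five atoms with its nitrogen and oxygen adjacent. The new bond C2-C8 links the two methylene carbons. The new bond O6-C9 puts a second oxygen on C9, a stereocentre as drawn, whose ring neighbours are O6 and C8. C2-N4 and C8-C9 each drop to a single bond, and no drawn bond breaks. In the product, N4 is a neutral ring nitrogen bearing the allyl group, and neither it nor O6 has a formal charge. Reaction energies are differences between the separate, relaxed molecules of the two sides; one set of geometries, optimised at B3LYP-D3(BJ)/def2-SVP, serves both levels; the comparison is of electronic energies in the gas phase. From B3LYP/def2-SVP to B3LYP-D3(BJ)/def2-SVP this step's reaction energy goes from -31.5 kcal/mol to -39.2 kcal/mol; that is a shift of -7.7 kcal/mol. Among the 482 steps counted for this class, the median shift is -7.4 kcal/mol, with eight of ten between -9.0 kcal/mol and -6.1 kcal/mol; this step is among those counted and lies inside that span. For a further step of this class, the estimate of the reaction energy at B3LYP-D3(BJ)/def2-SVP is the value at B3LYP/def2-SVP less 7.4 kcal/mol, usually to within 1.6 kcal/mol, that span's farthest reach from its median; such a margin covers the move from one level to the other and says nothing of the error left at the second. Applied to this step, the rule turns -31.5 kcal/mol into -38.9 kcal/mol (less 7.4 kcal/mol); the calculation at B3LYP-D3(BJ)/def2-SVP has -39.2 kcal/mol; 0.3 kcal/mol apart, inside the margin.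

How often such an estimate holds was counted on some computed cases of the class; for further cases it may hold less often.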